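Two bonds change in `O=C[C@@]1(CO)[NH:4][CH2:5]1>>O=C[C@@]1(CO)[NH2+:4][CH-:5]1`: N4-H5 forms and C5-H5 breaks. Which other reactions change the same two bonds, and what do their barriers tell about this one? Before asking them, a sceptic wants the case itself laid out.

The reactant `O=C[C@]1(CO)[CH2:5][NH:4]1` holds a ring of three atoms: a quaternary carbon, the methylene carbon C5 and the nitrogen N4. The quaternary carbon also bears an aldehyde group and a hydroxymethyl group. C5 and N4 are direct neighbours in that ring. The hydrogen H5 sits on C5 in the reactant and on N4 in the product `O=C[C@]1(CO)[CH-:5][NH2+:4]1`. The product is drawn with a positive formal charge on N4 and a negative one on C5, and the ring stays closed. With H5 passing between two atoms that are bonded to one another, the reacting atoms N4, C5 and H5 form a ring of three atoms at the transition state.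

What has to be fixed before an energy means anything? The convention: the level is ωB97M-V/def2-TZVP//B3LYP-D3(BJ)/def2-SVP in the gas phase and the energies are given in electronic energy, unless something else is named; a barrier is counted from the minimum at the reactant end of the path. How high is the climb for this hydrogen shift? The calculation finds a 63.1 kcal/mol barrier in electronic energy above the minimum at the reactant end of the path at ωB97M-V/def2-TZVP//B3LYP-D3(BJ)/def2-SVP in the gas phase. And where does the path end? At the charge-separated product the computed result is a reaction energy of 39.4 kcal/mol in electronic energy between the minima at the two ends of the path at ωB97M-V/def2-TZVP//B3LYP-D3(BJ)/def2-SVP in the gas phase. As for the place of the top along the path, the saddle point is central.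

Now the question from the start. What makes a set of reactions one class with this one, and over how many are its numbers counted?

The members of the class share this much: N4-H5 forms, and C5-H5 breaks, from one reactant molecule, in the data set of Grambow, Pattanaik and Green, computed anew at B3LYP-D3(BJ)/def2-SVP. Nothing else is shared by rule. The numbers of the class are counted over 52 of the reactions of this class from the data set of Grambow, Pattanaik and Green that we have computed anew, drawn by lot, each with a path of our own that joins its two ends.

What does that set offer as an anchor? It has a median barrier of the class of 69.9 kcal/mol in electronic energy above the minimum at the reactant end of the path. How wide is the spread below it? There is a 10th-percentile barrier of the class of 63.2 kcal/mol. The reaction energies of the set come with a median reaction energy of the class of 50.1 kcal/mol in electronic energy.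

A median belongs to no single member, so what does the card say for this reaction when this reaction is kept out of the count? Here the class card's estimate of 70.0 kcal/mol for the barrier in electronic energy above the minimum at the reactant end of the path at ωB97M-V/def2-TZVP//B3LYP-D3(BJ)/def2-SVP in the gas phase, made without this reaction, came out 6.9 kcal/mol too high. How well does such an estimate do over the set it is drawn from? The count yields a mean absolute error of 6.9 kcal/mol for the card's own estimate of the barrier in electronic energy (the median of the other members), each member left out in turn.

Energies are one test; geometry is another. How long are the two changing bonds at the saddle points of the set? For the breaking bond there is a median C5-H5 length of 1.39 Å at the transition states of the class, with a 90th-percentile C5-H5 length of 1.57 Å. For the forming bond there is a 90th-percentile N4-H5 length of 1.27 Å. What does the optimised saddle point of this reaction have? It shows 1.19 Å for N4-H5 and 1.35 Å for C5-H5 at the transition state. How close did the card come for the forming bond? There the class card's estimate of 1.18 Å for N4-H5 at the transition state, made without this reaction, came out 0.01 Å too short. And for the breaking bond, the class card's estimate of 1.39 Å for C5-H5 at the transition state, made without this reaction, came out 0.04 Å too long.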